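`CC(=O)[N-:6]/[N+:5](C)=[N:8]/C(F)(F)F.C[C:2]#[CH:3]>>CC(=O)[N:6]1[N:5](C)[N:8](C(F)(F)F)[C:2](C)=[CH:3]1`

`CC(=O)[N-:6]/[N+:5](C)=[N:8]/C(F)F.C[C:2]#[CH:3]>>CC(=O)[N:6]1[N:5](C)[N:8](C(F)F)[C:2](C)=[CH:3]1`

The two reactions drawn here belong to one class: read from left to right, each is a 1,3-dipolar cycloaddition of an azimine to an alkyne.

Single change between the two: the group on N8, trifluoromethyl in the trifluoromethyl member and difluoromethyl in the difluoromethyl member, where a hydrogen takes the place of one fluorine. Everything else is shared. That group sits directly on a reacting atom: N8 is one end of the three-nitrogen chain and takes on a new bond. The chain runs from N6 through N5 to N8. N6 carries the acetyl group and the formal minus charge, N5 carries a methyl group and the formal plus charge, and N5 is double-bonded to N8. The partner in both members is propyne: C2 bears the methyl group, and C3 is the terminal carbon with its hydrogen. Two bonds form, the same two in both members: N8-C2 and N6-C3. No atom leaves. The drawn double bond N8-N5 drops to a single bond, and the triple bond C2-C3 becomes a double bond. Each product is a neutral five-membered ring of N6, N5, N8, C2 and C3. On the ring, N6 keeps the acetyl group, N5 its methyl group and N8 the fluorinated group, and C2 and C3 are joined by the double bond, C2 with its methyl group and C3 with its hydrogen.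

Both levels are asked on one set of geometries, optimised at B3LYP-D3(BJ)/def2-SVP; a gap is called only where it is larger than 1.0 kcal/mol; the zero of both barriers is the separated molecules; electronic energy and the gas phase hold for every barrier here.

The trifluoromethyl member comes to a barrier of 14.3 kcal/mol at M06-2X/def2-TZVP, the difluoromethyl member to one of 15.8 kcal/mol; the gap is 1.5 kcal/mol, and the lower barrier is the trifluoromethyl member's.

At ωB97M-V/def2-TZVP, the trifluoromethyl member has a barrier of 14.0 kcal/mol and the difluoromethyl member one of 15.1 kcal/mol: the trifluoromethyl member has the lower one, by 1.1 kcal/mol.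

Set against M06-2X/def2-TZVP, ωB97M-V/def2-TZVP moves the trifluoromethyl member's barrier by -0.3 kcal/mol and the difluoromethyl member's by -0.7 kcal/mol; the difluoromethyl member's barrier less the trifluoromethyl member's makes a gap of +1.5 kcal/mol before the change and of +1.1 kcal/mol after, a move of 0.4 kcal/mol.

With 570 pairs of 377 reactions of this class counted, the median size of a barrier's move is 1.0 kcal/mol, that of a gap's move 0.4 kcal/mol; 0.8 kcal/mol or less holds for eight of ten gaps; among the 402 pairs with a called gap at M06-2X/def2-TZVP the order is the same at ωB97M-V/def2-TZVP for 358, the other way round for none and too close to call for 44; this pair is among those counted.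

Where a further pair of the class comes in, carry the gap over from M06-2X/def2-TZVP to ωB97M-V/def2-TZVP unchanged and allow 0.8 kcal/mol, which covers eight cases of ten; the barriers themselves move at least twice as far: 1.0 kcal/mol in the median against 0.4 kcal/mol; none of these numbers says how accurate either level is.

Here the gap moves by 0.4 kcal/mol and so lies within the 0.8 kcal/mol that eight of ten keep; the pair's order holds: the trifluoromethyl member has the lower barrier at M06-2X/def2-TZVP and at ωB97M-V/def2-TZVP.

How often such an estimate holds was counted on some computed cases of the class; for further cases it may hold less often.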